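Reading the groups at the reacting atoms off the drawing: `[BH3-:6][NH3+:9].CN(C)c1ccc([CH:5]=[O:2])cc1>>[BH2:6][NH2:9].CN(C)c1ccc([CH2:5][OH:2])cc1`. The step drawn here, read from left to right, is a transfer of two hydrogens from an amine borane to a carbonyl group. In the amine borane, B6 and N9 are joined by a single bond. B6 holds H6 and two other hydrogens and carries the formal minus charge; N9 holds H9 and two other hydrogens and carries the formal plus charge. The carbonyl partner is a benzaldehyde with a dimethylamino group para to the aldehyde group. C5 is the aldehyde carbon: it holds one hydrogen, is bonded to the benzene ring and is double-bonded to O2, which holds no hydrogen. H6 passes from B6 to C5, so B6-H6 breaks and H6-C5 forms. H9 passes from N9 to O2, so H9-N9 breaks and H9-O2 forms. C5-O2 drops to a single bond. On the right stand two neutral molecules: the aminoborane, with two hydrogens each on B6 and N9, and the benzyl alcohol, with two hydrogens on C5 and one on O2. All barriers rest on electronic energies from B3LYP-D3(BJ)/def2-SVP; the structures are the gas-phase ones throughout, and a solvent model is laid on them in single-point calculations; the zero of every barrier is the separated molecules. This step's barrier stands at 4.0 kcal/mol in the gas phase and at 14.5 kcal/mol in a conductor-like polarizable continuum model of acetonitrile, and the shift is +10.5 kcal/mol. Among the steps counted for the class, 62 in all, the median shift of the barrier is +9.6 kcal/mol; eight of ten lie between +8.3 kcal/mol and +10.7 kcal/mol; this step belongs to those counted and lies within that span. If a further step of this class is in question, the class's rule gives that step's barrier in the conductor-like model of acetonitrile as the one in the gas phase plus 9.6 kcal/mol, plus or minus 1.3 kcal/mol, the farthest that the span runs from its median; the margin is as wide as the shift scatters in the class and says nothing of a model's accuracy. Worked through for this step, 4.0 kcal/mol plus 9.6 kcal/mol equals 13.6 kcal/mol; the calculation in the conductor-like model of acetonitrile gives 14.5 kcal/mol, a distance of 0.9 kcal/mol, inside the margin; with nothing added the gap would be 10.5 kcal/mol.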